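The case under discussion is drawn as `C[Se@@:1](=[O:2])[CH2:5][CH2:9]c1ccc(OC(F)(F)F)cc1>>C[Se:1][OH:2].FC(F)(F)Oc1ccc([CH:9]=[CH2:5])cc1`. Se1 carries a methyl group, the oxygen O2 and the methylene carbon C5, and the drawing marks it as a stereocentre. C5 is bonded to C9, another methylene carbon, and C9 stands directly on a benzene ring whose para position bears a trifluoromethoxy group.

As drawn, from left to right, this step is a selenoxide syn elimination.

The left side is one molecule, `C[Se@@:1](=[O:2])[CH2:5][CH2:9]c1ccc(OC(F)(F)F)cc1`, and the right side is two, `C[Se:1][OH:2]` and `[CH2:5]=[CH:9]c1ccc(OC(F)(F)F)cc1`. One bond is new on the product side: H9-O2. Two bonds of the reactant are gone. H9-C9 held one of the two hydrogens of C9, and C5-Se1 was the sole link between selenium and the carbon chain. C9-C5, a single bond on the left, rises to a double bond on the right, and these two carbons make up the vinyl group of the aryl alkene. The selenium-oxygen bond is drawn double on the left and single on the right, where O2 and H9 form the hydroxyl group on selenium. H9 and Se1, attached to different carbons on the left, are both bonded to O2 on the right. Selenium in the product has two neighbours as drawn and carries no stereo mark.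

A single level serves throughout, B3LYP-D3(BJ)/def2-SVP in the gas phase, for geometries and harmonic frequencies too; the class is one in which one molecule becomes two; the two reaction energies told here are taken between the separate, relaxed molecules of the two sides, as the product side's energy less the reactant side's. A correction of -2.2 kcal/mol leads from this step's reaction energy of 1.8 kcal/mol in electronic energy to -0.4 kcal/mol with zero-point energy. Zero-point energy is what vibrations hold even at absolute zero; where one molecule splits, some of its vibrations turn into translation and rotation of the two parts, which takes from the product side's zero-point energy. Leaving the class aside and counting all 8,144 computed steps in which one molecule becomes two, none larger than 24 non-hydrogen atoms, the median of the corrections is -3.8 kcal/mol and four in five fall between -5.0 kcal/mol and -2.4 kcal/mol; for a step whose class is not counted, that gives: electronic reaction energy less 3.8 kcal/mol, margin 1.4 kcal/mol. -2.3 kcal/mol is the median correction of 106 counted steps of this one class; four in five of them lie from -2.7 kcal/mol to -1.9 kcal/mol; the step told here stands inside that range. With the class known, take 2.3 kcal/mol off a further step's electronic reaction energy to get the one with zero-point energy, with a margin of 0.4 kcal/mol (how far that range reaches from its median); what the margin covers is the correction's spread, not the error of a reaction energy. For this step the count of molecules alone leads to -2.0 kcal/mol, the calculation to -0.4 kcal/mol: a gap of 1.6 kcal/mol, outside the count's margin of 1.4 kcal/mol. Worked with the class's median, 1.8 kcal/mol less 2.3 kcal/mol comes to -0.5 kcal/mol, 0.1 kcal/mol from the computed -0.4 kcal/mol, inside the class's margin of 0.4 kcal/mol; of the two the class's rule lands nearer.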